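The reaction as drawn is `O=C(C(F)(F)F)[C:5](/[CH:2]=[CH:6]/CCC[CH:8]=[CH2:1])=[CH2:9]>>O=C(C(F)(F)F)[C:5]1=[CH:2][C@@H:6]2CCC[C@@H:8]2[CH2:1][CH2:9]1`. C5 carries a carbonyl group whose other substituent is a trifluoromethyl group, and C5 is also bonded to the methylene end C9 and to C2. C2 bears one hydrogen and is double-bonded to C6. C6 stands at the start of a tether of three methylene groups that ends at C8, and C8 is double-bonded to the methylene end C1. C9, C5, C2 and C6 make up a conjugated pair of double bonds, and C8 and C1 make up a separate double bond at the far end of the tether.

As drawn, from left to right, this step is an intramolecular Diels-Alder reaction.

Two bonds form, C6-C8 and C9-C1. C5-C9 drops to a single bond, C6-C2 drops to a single bond and C8-C1 drops to a single bond, while C2-C5 rises to a double bond. The product has a six-membered ring of C1, C9, C5, C2, C6 and C8, fused to a five-membered ring that holds the tether. The ring fusion at the saddle point is cis. The saddle point and the minima on both sides were optimised at B3LYP-D3(BJ)/def2-SVP, and every other level named here is a single point on those structures. How high is the barrier, and how far does that number differ from level to level? What reaction energy belongs to the step?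

Here the level is B3LYP-D3(BJ)/def2-SVP in the gas phase, energies are told in electronic energy and a barrier is measured from the reactant at its lowest located minimum, save where something else is named. For this step the calculation finds a barrier that comes to 13.7 kcal/mol above the reactant at its lowest located minimum, in electronic energy at B3LYP-D3(BJ)/def2-SVP in the gas phase. The first single point, on the same basis set, yields a barrier that comes to 17.8 kcal/mol above the reactant at its lowest located minimum, in electronic energy at B3LYP/def2-SVP//B3LYP-D3(BJ)/def2-SVP in the gas phase. The second single point, on another basis set, gives a barrier that comes to 13.2 kcal/mol above the reactant at its lowest located minimum, in electronic energy at B3LYP-D3(BJ)/6-31G(d)//B3LYP-D3(BJ)/def2-SVP in the gas phase.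

Now the reaction energies. The step from reactant to product has a reaction energy of -41.6 kcal/mol between the reactant and the product, each at its lowest located minimum, in electronic energy at B3LYP-D3(BJ)/def2-SVP in the gas phase. The first single point yields a reaction energy of -39.3 kcal/mol between the reactant and the product, each at its lowest located minimum, in electronic energy at B3LYP/def2-SVP//B3LYP-D3(BJ)/def2-SVP in the gas phase. The second gives a reaction energy of -41.8 kcal/mol between the reactant and the product, each at its lowest located minimum, in electronic energy at B3LYP-D3(BJ)/6-31G(d)//B3LYP-D3(BJ)/def2-SVP in the gas phase.

Now the barrier again, set against the level of the geometry and taken in the same order. As for the first single point, going from B3LYP-D3(BJ)/def2-SVP to B3LYP/def2-SVP//B3LYP-D3(BJ)/def2-SVP, in electronic energy in the gas phase, raises the barrier, counted from the reactant at its lowest located minimum, by 4.1 kcal/mol. As for the second, going from B3LYP-D3(BJ)/def2-SVP to B3LYP-D3(BJ)/6-31G(d)//B3LYP-D3(BJ)/def2-SVP, in electronic energy in the gas phase, moves the barrier, counted from the reactant at its lowest located minimum, by 0.5 kcal/mol: the two values count as about the same.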